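`C/[N:9]=[N+:7](\C)[N-:2]C(=O)C(F)(F)F.Cl[C:8]#[CH:5]>>C[N:9]1[N:7](C)[N:2](C(=O)C(F)(F)F)[C:8](Cl)=[CH:5]1`

`CN(C)C(=O)[N-:2]/[N+:7](C)=[N:9]/C.Cl[C:8]#[CH:5]>>CN(C)C(=O)[N:2]1[N:7](C)[N:9](C)[CH:5]=[C:8]1Cl`

One class holds both reactions shown: taken from left to right as drawn, either one is a 1,3-dipolar cycloaddition of an azimine to an alkyne.

One group is all that changes: the trifluoroacetyl member has a trifluoroacetyl group on N2, and the dimethylcarbamoyl member has a dimethylcarbamoyl group on N2. Everything else here goes for both members. Left-hand side: two molecules. The first is an open chain of three nitrogens, with N9 double-bonded to N7 and N7 single-bonded to N2. N7 carries the positive formal charge, N2 the negative one, and N9 and N7 each bear a methyl group. The second is the alkyne, a triple bond between C8, which bears chlorine, and C5, which bears hydrogen. Right-hand side: one uncharged molecule, a five-membered ring running N9, N7, N2, C8, C5. Two bonds form: N9-C5 and N2-C8. No bond breaks as drawn. N9-N7 drops to a single bond, and C5-C8, triple on the left, is a double bond on the right. Note for later: the changed group sits on N2 on both sides, directly on an atom whose bonds change, attached through its carbonyl carbon.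

Which member has the lower, that is the more negative, reaction energy is said only for differences above 1.0 kcal/mol; neither the level nor the medium changes: each number is a reaction energy at B3LYP-D3(BJ)/def2-SVP in the gas phase; the same structures, optimised at B3LYP-D3(BJ)/def2-SVP, are used for both kinds of energy, and the harmonic frequencies come from that level; for both members the reaction energy is taken between the separate, relaxed molecules of the two sides, right-hand side less left-hand side; each free energy is that of ideal gases at 1 atm and 298.15 K; a product that is one molecule has less free motion than the two reactants had, and only the free energy counts that loss of entropy.

In electronic energy, -65.7 kcal/mol is computed as the reaction energy of the trifluoroacetyl member, -63.0 kcal/mol as that of the dimethylcarbamoyl member: the trifluoroacetyl member is lower in reaction energy by 2.7 kcal/mol.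

In free energy the reaction energy of the trifluoroacetyl member is -48.6 kcal/mol and that of the dimethylcarbamoyl member -46.5 kcal/mol: the trifluoroacetyl member is lower in reaction energy by 2.1 kcal/mol.

On paper, the dimethylcarbamoyl member's reaction forwards and the trifluoroacetyl member's backwards add up to an exchange, whose energy is the dimethylcarbamoyl member's reaction energy less the trifluoroacetyl member's.

The step from electronic energy to free energy changes the reaction energy of the trifluoroacetyl member by +17.1 kcal/mol and that of the dimethylcarbamoyl member by +16.5 kcal/mol; that takes the difference from +2.7 kcal/mol to +2.1 kcal/mol: a change of 0.6 kcal/mol.

For 570 pairs from 377 reactions of the class, one reaction energy shifts by 17.1 kcal/mol and a pair's difference by 0.7 kcal/mol (median sizes); in eight pairs out of ten the difference changes by 1.3 kcal/mol at most; a lower member is named in electronic energy in 447 pairs; in free energy that member stays lower in 418, gives way in 1, and the call is too close in 28; that count includes this pair.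

For a pair of the class that was not counted, carry the difference in electronic energy over unchanged; eight times out of ten the difference in free energy lies within 1.3 kcal/mol of that; the ranking is kept in 418 of 447 ranked pairs; single reaction energies are shifted at least twice as much, 17.1 kcal/mol against 0.7 kcal/mol in the median; the counts compare one setting with the other and give no verdict on the harmonic treatment.

The rule, applied to this pair, misses by 0.6 kcal/mol, within the 1.3 kcal/mol allowed; the trifluoroacetyl member stays the lower member, in electronic energy and in free energy.

How often such an estimate holds was counted on some computed cases of the class; for further cases it may hold less often.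

With the geometries unchanged, a better level, ωB97M-V/def2-TZVP, gives electronic reaction energies of -63.2 kcal/mol for the trifluoroacetyl member and -62.8 kcal/mol for the dimethylcarbamoyl member. By those values the two reaction energies are too close to rank. In free energy, by the same corrections as above, they become -46.1 kcal/mol for the trifluoroacetyl member and -46.3 kcal/mol for the dimethylcarbamoyl member, so there the two reaction energies are too close to rank.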